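`CS[C:3]1=[CH:10][C@@H:7]2[O:6][C:11](=O)[C@@:1]1(C(F)(F)F)[CH:8]=[CH:5]2`

C1 carries a trifluoromethyl group and also the carbonyl carbon C11. Its neighbour C3 carries a methylthio group and is double-bonded to C10. C7, at the other bridgehead, holds O6, and O6 is bonded to C11, so a bridge of two atoms spans C1 and C7. C8 and C5 hold the second double bond of the ring. Written out, the step is `CS[C:3]1=[CH:10][C@@H:7]2[O:6][C:11](=O)[C@@:1]1(C(F)(F)F)[CH:8]=[CH:5]2>>O=[C:11]=[O:6].CS[c:3]1[c:1](C(F)(F)F)[cH:8][cH:5][cH:7][cH:10]1`.

The step drawn here, read from left to right, is a retro-Diels-Alder loss of carbon dioxide from the bicyclic adduct of a 2-pyrone and an alkyne.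

Two bonds break, C1-C11 and C7-O6. O6-C11 rises to a double bond, and the carbons left behind make a benzene ring with the methylthio and trifluoromethyl groups on neighbouring positions.

The forecaster expected the cost of stretching the two bridge bonds to be partly repaid at the saddle point by the ring taking shape. It reasoned that the trifluoromethyl group would stiffen C1-C11, and that this would push the barrier up a little. The forecaster judged that the methylthio group on C3 should offset part of that push. The forecaster expected a strongly downhill step overall. It reasoned that a new benzene ring and a small stable carbon dioxide molecule should both pay into the driving force, and that release of the bicyclic cage should add to them.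

Now for the energies: the level is ωB97M-V/def2-TZVP//B3LYP-D3(BJ)/def2-SVP in the gas phase and the energies are given in electronic energy, unless something else is named; a barrier is counted from the reactant at its lowest located minimum. The calculation finds an 18.7 kcal/mol barrier in electronic energy above the reactant at its lowest located minimum at ωB97M-V/def2-TZVP//B3LYP-D3(BJ)/def2-SVP in the gas phase for this step. The blind forecast of 26.0 kcal/mol for the barrier in electronic energy above the reactant at its lowest located minimum at ωB97M-V/def2-TZVP//B3LYP-D3(BJ)/def2-SVP in the gas phase came out 7.3 kcal/mol too high.

A chemist reading this asks next how much the choice of method matters. On the geometries optimised at B3LYP-D3(BJ)/def2-SVP, the saddle point's and those of the minima on both sides, the barrier in electronic energy above the reactant at its lowest located minimum in the gas phase comes to 13.5 kcal/mol at B3LYP-D3(BJ)/def2-SVP, 13.0 kcal/mol at B3LYP-D3(BJ)/6-31G(d), 19.2 kcal/mol at M06-2X/def2-TZVP, 16.1 kcal/mol at PBE0-D3(BJ)/def2-TZVP and 18.7 kcal/mol at ωB97M-V/def2-TZVP. The first comparison with the geometry's own method uses a different functional and a larger basis. Set against B3LYP-D3(BJ)/def2-SVP, M06-2X/def2-TZVP//B3LYP-D3(BJ)/def2-SVP raises the barrier, counted from the reactant at its lowest located minimum, by 5.7 kcal/mol, both in electronic energy in the gas phase. The second comparison uses a different functional again. Set against B3LYP-D3(BJ)/def2-SVP, PBE0-D3(BJ)/def2-TZVP//B3LYP-D3(BJ)/def2-SVP raises the barrier, counted from the reactant at its lowest located minimum, by 2.6 kcal/mol, both in electronic energy in the gas phase. The third keeps the functional of the geometry and changes the basis. Set against B3LYP-D3(BJ)/def2-SVP, B3LYP-D3(BJ)/6-31G(d)//B3LYP-D3(BJ)/def2-SVP moves the barrier, counted from the reactant at its lowest located minimum, by 0.5 kcal/mol, which counts as about the same, both in electronic energy in the gas phase.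

Last comes the surrounding medium, with two continuum models for each of two solvents. Going from the gas phase to a conductor-like polarizable continuum model of acetonitrile at B3LYP-D3(BJ)/def2-SVP, in electronic energy, lowers the barrier, counted from the reactant at its lowest located minimum, by 1.8 kcal/mol, and going from the gas phase to the SMD (solvation model based on density) continuum model of acetonitrile at B3LYP-D3(BJ)/def2-SVP, in electronic energy, lowers the barrier, counted from the reactant at its lowest located minimum, by 1.5 kcal/mol. The other solvent comes next. Going from the gas phase to a conductor-like polarizable continuum model of toluene at B3LYP-D3(BJ)/def2-SVP, in electronic energy, moves the barrier, counted from the reactant at its lowest located minimum, by 0.9 kcal/mol, which counts as about the same, and going from the gas phase to the SMD (solvation model based on density) continuum model of toluene at B3LYP-D3(BJ)/def2-SVP, in electronic energy, moves the barrier, counted from the reactant at its lowest located minimum, by 0.7 kcal/mol, which counts as about the same.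

That leaves the question of where the step leads. The path closes with a -48.2 kcal/mol reaction energy in electronic energy between the minima at the two ends of the path at ωB97M-V/def2-TZVP//B3LYP-D3(BJ)/def2-SVP in the gas phase. The step also shows a -53.9 kcal/mol reaction energy in electronic energy between the minima at the two ends of the path at B3LYP-D3(BJ)/def2-SVP in the gas phase. The products come to a -44.0 kcal/mol reaction energy in electronic energy between the separate, relaxed molecules of the two sides at ωB97M-V/def2-TZVP//B3LYP-D3(BJ)/def2-SVP in the gas phase. The blind forecast of -50.0 kcal/mol for the reaction energy in electronic energy between the separate, relaxed molecules of the two sides at ωB97M-V/def2-TZVP//B3LYP-D3(BJ)/def2-SVP in the gas phase came out 6.0 kcal/mol too low.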